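`C[S@:4](=[O:2])[CH2:8][CH2:5]C(=O)c1ccccc1`

A methylsulfinyl group sits on C8 and a benzoyl group on C5, and these two methylene carbons are bonded to each other in the chain that links sulfur to the ketone carbonyl: `C[S@:4](=[O:2])[CH2:8][CH2:5]C(=O)c1ccccc1>>C[S:4][OH:2].O=C(c1ccccc1)[CH:5]=[CH2:8]`. As drawn, from left to right, this step is a sulfoxide syn elimination. The left side is one molecule, `C[S@:4](=[O:2])[CH2:8][CH2:5]C(=O)c1ccccc1`, in which S4 is drawn as a stereocentre with a double bond to O2. H5 is one of the two hydrogens on C5, and the path of bonds from O2 to H5 runs through S4, C8 and C5. The right side holds two molecules. One is methanesulfenic acid, `C[S:4][OH:2]`, where the sulfur-oxygen bond is drawn single and O2 carries the former H5. The other is phenyl vinyl ketone, `[CH2:8]=[CH:5]C(=O)c1ccccc1`, where C8 is the terminal methylene carbon of the new alkene and C5 is the alkene carbon attached to the carbonyl. The one new single bond is H5-O2. H5-C5 breaks, and C8-S4 breaks as well, which takes S4 from three bonded neighbours on the left to two on the right. C5-C8 rises to a double bond.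

Throughout this class one molecule becomes two; the level is B3LYP-D3(BJ)/def2-SVP in the gas phase, for geometries and harmonic frequencies too; each reaction energy is the difference between the separate, relaxed molecules of the two sides: what the product side has, less what the reactant side has; each species counts as an ideal gas at 1 atm, 298.15 K. For this step the calculation gives a reaction energy of 13.9 kcal/mol in electronic energy and of -1.1 kcal/mol in free energy: its correction is -15.0 kcal/mol. One molecule ends as two, so vibration has turned into free motion: the entropy term alone comes to -13.1 kcal/mol; the remaining -1.9 kcal/mol of the correction comes from zero-point energy and thermal enthalpy. Across all classes, over 8,144 computed steps in which one molecule becomes two (none larger than 24 non-hydrogen atoms), around a median of -15.1 kcal/mol, four in five of the corrections lie from -17.1 kcal/mol to -13.3 kcal/mol; without a class to go by, the estimate is the electronic reaction energy less 15.1 kcal/mol, give or take 2.0 kcal/mol. That margin comes from the steps counted, most of which lose a small molecule, and does not hold for every class: many steps that split a molecule take off about 18 kcal/mol. Narrowed to this class (93 counted steps) the median correction is -15.5 kcal/mol and four in five fall between -17.1 kcal/mol and -14.4 kcal/mol; the step told here stands inside that range. The reaction energy in free energy of a further step of this class is estimated by its electronic reaction energy less 15.5 kcal/mol, the margin being 1.6 kcal/mol (how far that range reaches from its median); such a margin covers the correction alone and says nothing of how accurate either reaction energy is. For this step the count of molecules alone leads to -1.2 kcal/mol, the calculation to -1.1 kcal/mol: a gap of 0.1 kcal/mol, inside the count's margin of 2.0 kcal/mol. The class's rule yields 13.9 kcal/mol less 15.5 kcal/mol, that is -1.6 kcal/mol, and leaves 0.5 kcal/mol to the computed -1.1 kcal/mol: inside the class's margin of 1.6 kcal/mol; of the two the rule by the count of molecules lands nearer. The def2-SVP basis is too small for the bonds of oxidised sulfur. This step's electronic reaction energy is better taken from ωB97M-V/def2-TZVP, which on the same geometries gives +21.0 kcal/mol. In free energy that makes +6.0 kcal/mol, which is uphill, not downhill.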